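In the reaction as drawn, `C[C:6]#[N+:2][N-:4]c1ccccc1.OC[C:5]#[CH:3]>>C[c:6]1[n:2][n:4](-c2ccccc2)[cH:3][c:5]1CO`, a methyl group sits on C6 and a phenyl group on N4 of one molecule, and a hydroxymethyl group sits on C5 of the other, whose C3 carries a single hydrogen. The step drawn here, read from left to right, is a 1,3-dipolar cycloaddition of a nitrile imine to an alkyne. On the left stand two molecules. The nitrile imine `C[C:6]#[N+:2][N-:4]c1ccccc1` has a triple bond between C6 and N2; N2 bears a positive formal charge and is bonded to N4, which bears a negative formal charge. The second molecule, `[CH:3]#[C:5]CO`, is a terminal alkyne with a primary alcohol group, and its triple bond runs between C3 and C5. On the right stands one molecule, the pyrazole `C[c:6]1[n:2][n:4](-c2ccccc2)[cH:3][c:5]1CO`, a neutral five-membered ring with two adjacent nitrogen atoms and no formal charges. Two bonds form, C6-C5 and N4-C3, and none of the drawn bonds breaks. The carbon end of the nitrile imine, C6, meets C5, the alkyne carbon that bears the hydroxymethyl group, and N4 meets the terminal carbon C3. The methyl and hydroxymethyl groups end up on adjacent ring carbons. With the ring written in alternating bonds, C6-N2, triple on the left, is a double bond on the right, and C5-C3 is likewise triple on the left and double on the right. A reaction energy here is the product side's energy less the reactant side's, taken between the separate, relaxed molecules of the two sides; everything here is at B3LYP-D3(BJ)/def2-SVP in the gas phase, the geometries and harmonic frequencies too; the class is one in which two molecules become one; each species counts as an ideal gas at 1 atm, 298.15 K. This step's reaction energy is -108.9 kcal/mol in electronic energy and -89.5 kcal/mol in free energy: a correction of +19.4 kcal/mol. The entropy term alone comes to +15.0 kcal/mol: the product is one molecule where two moved and turned freely, and that motion is now vibration; the remaining +4.4 kcal/mol of the correction comes from zero-point energy and thermal enthalpy. Leaving the class aside and counting all 22,021 computed steps in which two molecules become one, none larger than 28 non-hydrogen atoms, the middle one of the corrections is +18.1 kcal/mol; four in five stay between +16.1 kcal/mol and +19.7 kcal/mol; where no class is known, add 18.1 kcal/mol to the electronic reaction energy and keep a margin of 2.0 kcal/mol. That count is mostly of cycloadditions, though, and a whole class of any kind can lie outside its margin, often at about 15 kcal/mol. In this one class 384 steps are counted: median correction +20.0 kcal/mol, four fifths of them between +18.5 kcal/mol and +21.5 kcal/mol; this step's own correction lies inside that range. The finer rule puts the reaction energy in free energy of a further step of the class at its electronic reaction energy plus 20.0 kcal/mol, margin 1.5 kcal/mol, as far as that range reaches from the median; such a margin covers the correction alone and says nothing of how accurate either reaction energy is. For this step the coarser estimate is -90.8 kcal/mol, the computed value -89.5 kcal/mol: 1.3 kcal/mol away, inside the coarser rule's margin of 2.0 kcal/mol. The class's rule yields -108.9 kcal/mol plus 20.0 kcal/mol, that is -88.9 kcal/mol, and leaves 0.6 kcal/mol to the computed -89.5 kcal/mol: inside the class's margin of 1.5 kcal/mol; the nearer estimate is the class's.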